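Can you take me through this step from its structures, and tell me what margin to keep on the barrier of a further step of its class?

Let us read the groups at the reacting atoms off the drawing: `[F:6][C:2][F:3].CC(C)(C(=O)C(F)(F)F)[C:5]#[CH:7]>>CC(C)(C(=O)C(F)(F)F)[C:5]1=[CH:7][C@@:2]1([F:6])[F:3]`. As drawn, from left to right, this step is an addition of a singlet carbene to an alkyne (a cyclopropene forms).

The carbene is `[F:6][C:2][F:3]`. Its carbon, C2, carries the two fluorines F6 and F3 and has no hydrogen. The other molecule, `[CH:7]#[C:5]C(C)(C)C(=O)C(F)(F)F`, is a terminal alkyne. Its triple bond joins C7, which carries the one hydrogen, to C5, which carries a quaternary carbon. That quaternary carbon holds two methyl groups and a carbonyl group, and the carbonyl carbon bears a trifluoromethyl group. The ketone therefore stands one carbon away from C5, and the reacting atoms are C2, C5 and C7.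

Two bonds form, C2-C7 and C2-C5, and both start from the one carbene carbon. C7-C5 drops to a double bond. In the product `CC(C)(C(=O)C(F)(F)F)[C:5]1=[CH:7][C:2]1([F:6])[F:3]`, a three-membered ring of C2, C5 and C7 is new, and C2 now bears its two fluorines beside its two ring bonds.

In this class two molecules meet at the saddle point; its barriers here are measured from the separated molecules, at B3LYP-D3(BJ)/def2-SVP, on that level's own geometries and harmonic frequencies, each gas ideal at 1 atm, 298.15 K. A free energy of activation holds more than the electronic barrier: the changes in zero-point energy and thermal enthalpy, and the entropy change times minus the temperature. In free energy the barrier of this step reads 17.0 kcal/mol, in electronic energy 5.1 kcal/mol: they differ by the correction, +11.9 kcal/mol. Two molecules become one unit at the saddle point, so free motion turns into vibration: the entropy term alone comes to +11.6 kcal/mol. Over 94 counted steps of the class: a median correction of +11.8 kcal/mol, +10.5 kcal/mol to +12.6 kcal/mol for four in five; this step's correction lies inside that range. With 11.8 kcal/mol added, the electronic barrier met the barrier in free energy within 1.3 kcal/mol in at least four of five counted steps; the same serves for a further step of the class. On this step the rule predicts 16.9 kcal/mol, the calculation finds 17.0 kcal/mol, 0.1 kcal/mol away, inside the margin.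

How often such an estimate holds was counted on some computed cases of the class; for further cases it may hold less often.

With the geometries unchanged, a better level, ωB97M-V/def2-TZVP, gives this step an electronic barrier of 12.3 kcal/mol.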